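Reading the groups off the drawing, for my own later use: `O=[N+]([O-])c1ccc(-[c:8]2[o:6][c:9](=O)[s:2][n:4]2)cc1>>O=[C:9]=[O:6].O=[N+]([O-])c1ccc([C:8]#[N+:4][S-:2])cc1`. On the left stands one molecule, `O=[N+]([O-])c1ccc(-[c:8]2[o:6][c:9](=O)[s:2][n:4]2)cc1`, and its heterocycle is a five-membered ring holding one oxygen, one sulfur, one nitrogen and two carbons. Walk round it by label: C8 is bonded to O6 and N4, O6 to C9, C9 to S2, S2 to N4. The one carbon substituent sits on C8, a para-nitrophenyl group, attached directly through a carbon of the benzene ring. The nitro group stands on the ring carbon opposite that attachment, so it is remote from the heterocycle. C9 carries an exocyclic carbonyl oxygen, which gives C9 three neighbours: O6, S2 and that oxygen. O6, S2 and N4 carry no substituent at all, and none of the five ring atoms bears a hydrogen.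

The step drawn here, read from left to right, is a loss of carbon dioxide from a 1,3,4-oxathiazol-2-one to a nitrile sulfide.

On the right stand two molecules. One is `O=[C:9]=[O:6]`, made of C9, O6 and the old carbonyl oxygen. The other is `O=[N+]([O-])c1ccc([C:8]#[N+:4][S-:2])cc1`, which keeps the aryl group on C8 and has a linear-drawn chain of C8, N4 and S2, with a formal plus on N4 and a formal minus on S2.

Now my bond account. Two ring bonds break: C8-O6 and S2-C9. Those two breaks open the ring at two places and split it into the two products. No new bond forms between atoms that were apart. The remaining changes are changes of order. C8-N4 rises to a triple bond as drawn in the nitrile sulfide. C9-O6 rises to a double bond, so C9 ends up with a double bond to each of its two oxygens. The nitrogen-sulfur bond stays in place and joins the same two atoms on both sides. The para-nitrophenyl group comes through the step unchanged as drawn, still attached to C8.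

Counted from the minimum at the reactant end of the path, the energies are electronic, at B3LYP-D3(BJ)/def2-SVP in the gas phase; how far a bond has come is measured by the share made of its change in Wiberg bond order from end to end of the path. 35.0 kcal/mol up to the saddle point, +8.5 kcal/mol from end to end of the path. The saddle point in numbers: C8-O6 2.02 Å (bond order 0.28) and S2-C9 2.24 Å (bond order 0.49). On the mean the two breaking bonds have come 63% of their way at the saddle point; the 144 steps of its class computed alike show a median of 62%, eight of ten between 61% and 62%: this step lies at the upper edge of that span, within a point of its end. Up to a reaction energy of +8.4 kcal/mol, their median, these steps make up the less uphill half, with saddle points at a median of 62%; the other half at 62%: within a point of each other: in this class the two halves do not part; this step is of the more uphill half. Beside two other classes computed alike, from the most downhill on, each with its median reaction energy and the median of how far the bonds have come at its saddle points: a 1,3-dipolar cycloaddition of an azomethine imine to an alkyne, 57 steps: -58.7 kcal/mol, 24%; a Wolff rearrangement, 96 steps: -23.2 kcal/mol, 40%; this step's class, 144 steps: +8.4 kcal/mol, 62%. In 100 of every 100 steps of this step's class the bond that stands in C8-O6's place is further along at the saddle point than the one in S2-C9's, in 0 the other way round; in 0 the two are level or no call can be made; in this step C8-O6 is the further along. A next step of this step's class has one point to allow for around the class's median: eight of ten or more of its steps keep within that. On the same geometries the more reliable ωB97M-V/def2-TZVP gives this step a barrier of 43.5 kcal/mol and a reaction energy of +18.3 kcal/mol. At ωB97M-V/def2-TZVP the median reaction energy for this step's class would be about +17 kcal/mol in place of +8.4 kcal/mol. At ωB97M-V/def2-TZVP the median reaction energy for the Wolff rearrangement would be about -33 kcal/mol in place of -23.2 kcal/mol.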